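Start with what is drawn: `FC(F)[CH2:4][OH:3].FC(F)(F)c1cccc(C[CH:2]=[O:1])c1>>FC(F)[CH:4]=[O:3].FC(F)(F)c1cccc(C[CH2:2][OH:1])c1`. On the left, C4 carries O3, H4 and a difluoromethyl group, while C2 is an aldehyde carbon double-bonded to O1 and joined to a methylene group that leads to a benzene ring with a trifluoromethyl group in the meta position. As drawn, from left to right, this step is an uncatalysed transfer of two hydrogens from an alcohol to a carbonyl group.

What must change? H4-C4 and O3-H3 break, H4-C2 and H3-O1 form, C4-O3 rises to a double bond and C2-O1 drops to a single bond.

What would someone holding only these drawings anticipate? The forecaster reasoned that the fluorines would pull density from H4-C4 and leave C4 a poor hydride donor. It expected them to destabilize the carbonyl formed at C4 as well. It judged C2 an ordinary aldehyde carbon, only mildly activated by a remote ring. The equilibrium should then lie toward the reactants, which would make the step uphill. For the climb, the forecaster argued that a double transfer with no metal or acid would need a cyclic saddle point with separated charge, and that this should be costly in the gas phase. It expected the fluorinated donor to push that saddle point higher.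

But a barrier of what, exactly, and counted from where? The setting, unless another is named: electronic energy, ωB97M-V/def2-TZVP//B3LYP-D3(BJ)/def2-SVP, the gas phase, with a barrier measured from the complex of the two partners.

How high, then? The calculation finds a 39.2 kcal/mol barrier at ωB97M-V/def2-TZVP//B3LYP-D3(BJ)/def2-SVP in the gas phase, in electronic energy, above the complex of the two partners. The blind forecast of 40.0 kcal/mol for the barrier in electronic energy above the complex of the two partners at ωB97M-V/def2-TZVP//B3LYP-D3(BJ)/def2-SVP in the gas phase proved 0.8 kcal/mol too high, which counts as a hit.

Is that figure tied to one method? The test is to change the energy method alone. Keeping the structures of the saddle point and of the minima on both sides as B3LYP-D3(BJ)/def2-SVP gave them, the barrier in electronic energy above the complex of the two partners in the gas phase is 33.2 kcal/mol at B3LYP-D3(BJ)/def2-SVP, 35.7 kcal/mol at B3LYP-D3(BJ)/def2-TZVP, 38.0 kcal/mol at M06-2X/6-31G(d), 32.3 kcal/mol at PBE0-D3(BJ)/def2-TZVP and 39.2 kcal/mol at ωB97M-V/def2-TZVP.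

What does each of those levels change against the one that supplied the geometries? Take the same functional first: set against B3LYP-D3(BJ)/def2-SVP, B3LYP-D3(BJ)/def2-TZVP//B3LYP-D3(BJ)/def2-SVP raises the barrier, counted from the complex of the two partners, by 2.5 kcal/mol; both barriers are in electronic energy in the gas phase. Next, set against B3LYP-D3(BJ)/def2-SVP, M06-2X/6-31G(d)//B3LYP-D3(BJ)/def2-SVP raises the barrier, counted from the complex of the two partners, by 4.8 kcal/mol; both barriers are in electronic energy in the gas phase. The third case remains: set against B3LYP-D3(BJ)/def2-SVP, PBE0-D3(BJ)/def2-TZVP//B3LYP-D3(BJ)/def2-SVP moves the barrier, counted from the complex of the two partners, by 0.9 kcal/mol: the two values count as about the same; both barriers are in electronic energy in the gas phase.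

One question is still open: does a surrounding medium alter the barrier? Going from the gas phase to a conductor-like polarizable continuum model of acetonitrile at B3LYP-D3(BJ)/def2-SVP, in electronic energy, moves the barrier, counted from the complex of the two partners, by 0.1 kcal/mol: the two values count as about the same. Going from the gas phase to the SMD (solvation model based on density) continuum model of acetonitrile at B3LYP-D3(BJ)/def2-SVP, in electronic energy, moves the barrier, counted from the complex of the two partners, by 0.9 kcal/mol: the two values count as about the same. The second solvent comes next: going from the gas phase to a conductor-like polarizable continuum model of toluene at B3LYP-D3(BJ)/def2-SVP, in electronic energy, moves the barrier, counted from the complex of the two partners, by 0.1 kcal/mol: the two values count as about the same. Going from the gas phase to the SMD (solvation model based on density) continuum model of toluene at B3LYP-D3(BJ)/def2-SVP, in electronic energy, moves the barrier, counted from the complex of the two partners, by 0.6 kcal/mol: the two values count as about the same.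

Where does the step lead? The path arrives at an 11.3 kcal/mol reaction energy at ωB97M-V/def2-TZVP//B3LYP-D3(BJ)/def2-SVP in the gas phase, in electronic energy, between the minima at the two ends of the path. The blind forecast of 6.0 kcal/mol for the reaction energy in electronic energy between the minima at the two ends of the path at ωB97M-V/def2-TZVP//B3LYP-D3(BJ)/def2-SVP in the gas phase proved 5.3 kcal/mol too low. The same path carries an 11.8 kcal/mol reaction energy at B3LYP-D3(BJ)/def2-SVP in the gas phase, in electronic energy, between the minima at the two ends of the path.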